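Two bonds are at stake in `C[SiH:1](C)[CH2:9][C:2](c1ccccn1)=[O:6]>>C[SiH:1](C)[O:6][C:2](c1ccccn1)=[CH2:9]`: Si1-O6 has to be made and Si1-C9 has to be broken. The reactant `C[SiH](C)CC(=O)c1ccccn1` is a ketone with a silyl group on the carbon next to its carbonyl carbon, and the product `C=C(O[SiH](C)C)c1ccccn1` is a silyl enol ether. As drawn, from left to right, this step is a 1,3-shift of a silyl group from carbon to oxygen.

In the reactant, Si1 is joined to the methylene carbon C9, and C9 is joined to the carbonyl carbon C2, which carries O6 as a terminal oxygen. The atoms C9, C2 and O6 form an open chain of three atoms, and Si1 stands on one end of that chain in the reactant and on the other end in the product. In the same step, C9-C2 rises to a double bond and C2-O6 drops to a single bond. Si1 carries two methyl groups and one hydrogen, and these three substituents stay on it on both sides of the arrow. C9 carries two hydrogens in both structures: on the left it is a methylene group bonded to silicon, and on the right it is the methylene end of a carbon-carbon double bond. C2 has three neighbours in both structures: O6, C9 and a carbon of the pyridine ring. That ring carbon is the one next to the ring nitrogen, which places the nitrogen two bonds away from C2. O6 has C2 as its one neighbour in the reactant, and in the product it bridges Si1 and C2. The pyridine ring is drawn alike on both sides, and none of its bonds is among those made or broken. No hydrogen moves, no atom enters or leaves, and neither structure bears a formal charge, so reactant and product are isomers. The silyl group that arrives at O6 is the same group that leaves C9, with its two methyl groups and its hydrogen.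

How far a bond has come means the share that it has made of its change in Wiberg bond order between the path's two ends; energies are electronic, at B3LYP-D3(BJ)/def2-SVP, in the gas phase, counted from the minimum at the reactant end of the path. 35.8 kcal/mol is the barrier, -6.7 kcal/mol the reaction energy. The saddle point has Si1-O6 at 1.97 Å (bond order 0.41) and Si1-C9 at 2.28 Å (bond order 0.38). 54%: so far, on the mean, the two forming and breaking bonds have come at the saddle point; over 171 steps of the class, computed alike, the median is 54%, and the middle eight tenths run from 52% to 55%: this step lies at that median. Cut in two at their median reaction energy, -7.8 kcal/mol, these steps part so: the more downhill half has its saddle points at a median of 53%, the other half at 55%: in this class the bonds have come less far at the saddle points of the more downhill steps; this step is of the less downhill half. Three classes computed alike, in the order of their median reaction energies, each with that median and with the median of how far the bonds have come at its saddle points: 372 steps of the kind a retro-Diels-Alder loss of carbon dioxide from the bicyclic adduct of a 2-pyrone and an alkyne: -53.4 kcal/mol, 39%; 379 steps of the kind a [2+2] cycloaddition of a ketene with a carbonyl compound to a beta-lactone: -30.4 kcal/mol, 34%; this step's own class, 171 steps: -7.8 kcal/mol, 54%. A next step of this step's class has 2 points to allow for around the class's median: eight of ten or more of its steps keep within that; less far the more downhill that next step is.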